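Start with the groups at the reacting atoms, read off this drawing: `C[C:6](C)=[C:9]=O.C[C:7]#[C:4]C#N>>C[C:6]1(C)[C:9](=O)[C:7](C)=[C:4]1C#N`. The step drawn here, read from left to right, is a [2+2] cycloaddition of a ketene with an alkyne to a cyclobutenone.

The ketene first. C6 bears two methyl groups and is double-bonded to C9. C9 stands between C6 and the oxygen, with a double bond on each side, and bears nothing else. Neither of these two carbons carries a hydrogen.

Now the alkyne. C7 and C4 are joined by a triple bond. C7 bears one methyl group and C4 bears a cyano group, so each alkyne carbon has one substituent and the two substituents are different. The cyano group keeps its own triple bond between carbon and nitrogen on both sides of the arrow. Neither alkyne carbon carries a hydrogen either.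

Next, which ends pair up, going by the labels. Two bonds form. C6-C4 is a new bond: it links the ketene carbon with the two methyl groups to the alkyne carbon with the cyano group. C9-C7 is a new bond as well: it links the ketene carbon with the oxygen to the alkyne carbon with the methyl group. Nothing is lost from either molecule, and every atom of both ends up in the one product. Two existing bonds change order: C6-C9 drops to a single bond, and C7-C4 drops to a double bond.

What is new in the product is a four-membered ring made only of carbon atoms. On that ring, C6 now bears its two methyl groups as a fully substituted carbon, C9 is a carbonyl carbon with its oxygen, and C7 and C4 are the doubly bonded pair, holding the methyl group and the cyano group respectively.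

In this class two molecules meet at the saddle point; level, geometries and harmonic frequencies: B3LYP-D3(BJ)/def2-SVP; ideal gases, 298.15 K, 1 atm each; barriers count from the separated molecules. A Gibbs free energy of activation adds to the electronic barrier the changes in zero-point energy, thermal enthalpy and, times minus the temperature, entropy. A correction of +11.0 kcal/mol leads from 21.3 kcal/mol in electronic energy to 32.3 kcal/mol in free energy. By itself the entropy term is +11.1 kcal/mol: two molecules that moved freely are one unit at the saddle point, and that motion is now vibration. In the 70 reactions counted for this class the median correction is +11.9 kcal/mol, four in five from +10.2 kcal/mol to +13.6 kcal/mol; here it lies inside that range. Adding 11.9 kcal/mol to the electronic barrier of each of these reactions gave the one in free energy to within 1.7 kcal/mol in at least four cases in five: the margin to keep. For this reaction the sum is 33.2 kcal/mol, the computed barrier 32.3 kcal/mol: a gap of 0.9 kcal/mol, inside the margin. B3LYP-D3(BJ)/def2-SVP puts this step's electronic barrier too low: on the same geometries ωB97M-V/def2-TZVP gives 30.0 kcal/mol.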